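On seeing the structures, the forecaster thought of a charge-separated reactant that would collapse to a neutral, conjugated product. The reactant is `[H]/[C-:7]=[NH+:5]/[CH:1]1N[C:6](=C)[O:9]1`, the product `[H]/[N:5]=[CH:7]/[C:6](=C)N[CH:1]=[O:9]`. As drawn, the reactant bears a formal negative charge on C7 and a formal positive charge on N5, and N5 is attached to C1, a ring carbon bonded to O9 and to the ring nitrogen. C6 carries the exocyclic methylene group and is bonded to O9 as well. Set beside the product, the drawing asks for three changes: C6-C7 forms, C6-O9 breaks, and C1-N5 breaks. O9 stays on C1, where the product shows a carbonyl group. The five reacting atoms C7, N5, C1, O9 and C6 make up a ring at the saddle point.

The forecaster reasoned that the cancelling of the formal charges and a new carbonyl group should place the product well below the reactant. It reasoned that the tether would hold C7 near C6, and that the bonds to be broken should be weak. The barrier was therefore expected to be easily overcome. The forecaster argued that the growing carbonyl at C1 would expel N5, so that C1-N5 should be the more stretched of the two breaking bonds. The forecaster held that O9 would loosen from C6 only as C7 begins to bond there, so that C6-O9 should be stretched to a smaller degree. A strong driving force and a weakly developed new bond led the forecaster to expect a reactant-like saddle point.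

The geometry comes next. At the saddle point the calculation gives 2.23 Å for C6-C7 and 1.77 Å for C6-O9 and 1.62 Å for C1-N5 at the transition state. For what follows, bond orders are Wiberg bond orders in the IAO basis and charges are IAO charges, at B3LYP-D3(BJ)/def2-SVP on the data set's geometries. The two breaking bonds can be set side by side: the bond order of C1-N5 at the transition state, 0.73, is larger than that of C6-O9, 0.54. The new bond shows a bond order of 0.38 for C6-C7 at the transition state, and the carbon-oxygen bond that remains shows a bond order of 1.15 for C1-O9. On how far each breaking bond has come: C6-O9 stands at 45% of its change in bond order, and C1-N5 stands at 23% of its change in bond order. For the forming bond, C6-C7 stands at 36% of its change in bond order. Over the whole set, on average the three forming and breaking bonds stand at 35% of their change in bond order, and the calculation gives a synchronicity of 0.83 at the transition state. The charges are spread around the ring of reacting atoms: the calculation finds C7 with a charge of -0.14 e at the transition state, N5 with a charge of -0.22 e and O9 with a charge of -0.49 e. The two carbon atoms bonded to oxygen appear as C6 with a charge of 0.30 e and C1 with a charge of 0.29 e.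

The energies need a convention: barriers are counted from the reactant as the data set optimised it on its own; unless something else is named they are given in electronic energy, in the gas phase, at B3LYP-D3/TZVP. The energies are the RGD1 data set's own, at B3LYP-D3/TZVP; the set assigned the saddle point to this reaction with a trained classifier and reports no path followed from it at a DFT level; bond orders and charges are ours, at B3LYP-D3(BJ)/def2-SVP on the data set's geometries. For the forward step the calculation gives a barrier of 45.0 kcal/mol in electronic energy at B3LYP-D3/TZVP in the gas phase (above the reactant as the data set optimised it on its own). Between the two sides it gives a reaction energy of -76.3 kcal/mol in electronic energy at B3LYP-D3/TZVP in the gas phase (between the molecules of the two sides, each as the data set optimised it on its own). The way back meets a 121.3 kcal/mol reverse barrier in electronic energy at B3LYP-D3/TZVP in the gas phase (above the product as the data set optimised it on its own).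

The verdicts can now be taken item by item. On the position of the saddle point: the blind forecast that the transition state would be early holds: the saddle point is early. On the ring bond to oxygen: the blind forecast of 1.90 Å for C6-O9 at the transition state came out 0.13 Å too long, which counts as a hit. On the bond to nitrogen: the forecast of 2.05 Å for C1-N5 came out 0.43 Å too long. On the height of the barrier: the blind forecast of 20.0 kcal/mol for the barrier in electronic energy at B3LYP-D3/TZVP in the gas phase (above the reactant as the data set optimised it on its own) came out 25.0 kcal/mol too low.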